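`[CH:2]#[N+:3][S-:1].c1ccc([C:4](c2ncco2)=[O:5])cc1`

On the carbonyl carbon C4 of `c1ccc([C:4](c2ncco2)=[O:5])cc1` sit two rings: a phenyl ring and an oxazole ring, the latter bonded through the carbon that lies between its ring oxygen and its ring nitrogen. O5 is the carbonyl oxygen. The other molecule, `[CH:2]#[N+:3][S-:1]`, is a chain of three heavy atoms: C2 bears one hydrogen and a triple bond to N3, N3 carries a formal positive charge, and S1, at the other end of the chain, carries a formal negative charge.

The step as drawn is `[CH:2]#[N+:3][S-:1].c1ccc([C:4](c2ncco2)=[O:5])cc1>>c1ccc([C@@:4]2(c3ncco3)[S:1][N:3]=[CH:2][O:5]2)cc1`. As drawn, from left to right, this step is a 1,3-dipolar cycloaddition of a nitrile sulfide to a carbonyl group.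

What stands on the product side? One molecule, built on a five-membered ring of C4, S1, N3, C2 and O5.

Which bonds are new? Two bonds form. C2-O5 joins the hydrogen-bearing end of the chain to the carbonyl oxygen, and S1-C4 joins the sulfur end to the carbonyl carbon.

Which bonds are gone? The drawing has no bond that breaks outright. C2-N3 drops to a double bond, and O5-C4 drops to a single bond.

What sits at the reacting atoms in the product? C4 bears four different groups, namely the phenyl ring, the oxazole ring, S1 and O5, and it is drawn as a stereocentre of one defined configuration. C2 bears its hydrogen, N3 and O5. The product carries no formal charges.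

The comparison is of electronic energies in the gas phase; both levels are run on one set of geometries, from B3LYP-D3(BJ)/def2-SVP; a reaction energy is the difference between the separate, relaxed molecules of the two sides. This step's reaction energy is -27.5 kcal/mol at B3LYP-D3(BJ)/def2-SVP and -35.8 kcal/mol at ωB97M-V/def2-TZVP: the reaction energy shifts by -8.3 kcal/mol. In this class, with 63 steps counted, the shift has its median at -8.3 kcal/mol; -10.0 kcal/mol to -6.9 kcal/mol holds eight of ten; this step is among those counted and lies inside that span. Given a further step of the class, take 8.3 kcal/mol off the value at B3LYP-D3(BJ)/def2-SVP, and the result estimates its reaction energy at ωB97M-V/def2-TZVP, give or take 1.7 kcal/mol, as far as that span reaches from the median; the margin is on the shift between the two levels alone, not on how accurate either level is. On this step -27.5 kcal/mol less 8.3 kcal/mol gives -35.8 kcal/mol, which is the value computed at ωB97M-V/def2-TZVP to the tenth.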